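Let us put the step on the board, `C[C:2]#[N+:1][N-:4][C:10](C(F)(F)F)=[C:5](C)[CH3:3]>>C/[CH:2]=[N:1]/[N:4]=[C:10](/C(F)(F)F)[C:5](C)=[CH2:3]`, and name the bonds that have to change. H3 starts on C3, a methyl carbon attached to C5, and it ends on C2, which carries a methyl group of its own. So H3-C3 breaks and H3-C2 forms. Reading along the chain between those two carbons, we see the drawing change as well: C3-C5 rises to a double bond, C5-C10 drops to a single bond, C10-N4 rises to a double bond, and N1-C2 goes from triple to double. The trifluoromethyl group stays on C10, and C5 keeps its second methyl group.

The step drawn here, read from left to right, is a [1,6] shift of hydrogen from a methyl group, cis to the dipole on the far carbon of the vinyl group, to the nitrile carbon of an N-vinyl nitrile imine, giving an azine. This shift is one of two rival steps of this nitrile imine, and this calculation does not show it to beat the other, ring closure to a 4H-pyrazole.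

What do we write down for this step? How high does the saddle point stand between the two ends? Counted from where, and with which method? One saddle point can be quoted as several numbers, each correct in its own setting, so we fix a setting. The setting, unless another is named: electronic energy, ωB97M-V/def2-TZVP//B3LYP-D3(BJ)/def2-SVP, the gas phase, with a barrier measured from the reactant at its lowest located minimum. On its way from C3 to C2, H3 meets a 23.4 kcal/mol barrier at ωB97M-V/def2-TZVP//B3LYP-D3(BJ)/def2-SVP in the gas phase, in electronic energy, above the reactant at its lowest located minimum.

How much does that number move with the method? We hold the structures still and change only the energy evaluation. Keeping the structures of the saddle point and of the minima on both sides as B3LYP-D3(BJ)/def2-SVP gave them, the barrier in electronic energy above the reactant at its lowest located minimum in the gas phase is 22.1 kcal/mol at B3LYP-D3(BJ)/def2-SVP, 21.0 kcal/mol at PBE0-D3(BJ)/def2-SVP, 20.6 kcal/mol at PBE0-D3(BJ)/def2-TZVP, 22.7 kcal/mol at ωB97X-D/def2-TZVP and 23.4 kcal/mol at ωB97M-V/def2-TZVP.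

We take three comparisons one at a time, each against the level that produced the geometries. Start with a change of functional on the same basis set. From B3LYP-D3(BJ)/def2-SVP to PBE0-D3(BJ)/def2-SVP//B3LYP-D3(BJ)/def2-SVP the barrier, counted from the reactant at its lowest located minimum, falls by 1.1 kcal/mol; both barriers are in electronic energy in the gas phase. Now change the basis set as well. From B3LYP-D3(BJ)/def2-SVP to PBE0-D3(BJ)/def2-TZVP//B3LYP-D3(BJ)/def2-SVP the barrier, counted from the reactant at its lowest located minimum, falls by 1.5 kcal/mol; both barriers are in electronic energy in the gas phase. Then take a different functional on that basis set. From B3LYP-D3(BJ)/def2-SVP to ωB97X-D/def2-TZVP//B3LYP-D3(BJ)/def2-SVP the barrier, counted from the reactant at its lowest located minimum, moves by 0.6 kcal/mol: the two values count as about the same; both barriers are in electronic energy in the gas phase.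

That leaves the far end of the path, the azine `[CH2:3]=[C:5](C)/[C:10](=[N:4]\[N:1]=[CH:2]\C)C(F)(F)F`, with the former H3 on C2. Where does the step lead? The step has a reaction energy of -26.9 kcal/mol at ωB97M-V/def2-TZVP//B3LYP-D3(BJ)/def2-SVP in the gas phase, in electronic energy, between the minima at the two ends of the path. It also has a reaction energy of -21.9 kcal/mol at B3LYP-D3(BJ)/def2-SVP in the gas phase, in electronic energy, between the minima at the two ends of the path.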